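Let us start with what is drawn on the board. The partner `[CH:6]#[N+:1][O-:7]` is a chain of three atoms: C6 carries one hydrogen, N1 stands in the middle with the formal positive charge, and O7 stands at the other end with the formal negative charge. The other partner, `CC(=O)O[C:9]1=[CH:5]CCC1`, is a five-membered carbon ring with a double bond between C9 and C5. C9 bears the acetoxy group through its ester oxygen, and C5 bears one hydrogen.

The two ends of the chain can meet the two ends of the double bond in two ways. On the acetoxy-bearing carbon at oxygen path, C6-C5 and O7-C9 form: `[CH:6]#[N+:1][O-:7].CC(=O)O[C:9]1=[CH:5]CCC1>>CC(=O)O[C@@:9]12CCC[C@@H:5]1[CH:6]=[N:1][O:7]2`. On the acetoxy-bearing carbon at carbon path, C6-C9 and O7-C5 form: `[CH:6]#[N+:1][O-:7].CC(=O)O[C:9]1=[CH:5]CCC1>>CC(=O)O[C@:9]12CCC[C@H:5]1[O:7][N:1]=[CH:6]2`. On each path, C5-C9 drops to a single bond, and C6-N1 drops from a triple to a double bond. The reacting atoms form a ring of five atoms at each transition state.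

Before any calculation, what would one expect from these structures? The forecaster reasoned that the acetoxy group would push electron density through its lone pair onto C5. It reasoned that C9 would be the carbon able to stabilise positive character. The forecaster thought that C6 would be the end of the dipole that accepts electrons and that O7 would be its electron-rich end. The forecaster argued that C6 should bond to C5 and that O7 should bond to C9. The forecaster expected that the acetoxy-bearing carbon at oxygen path would have the lower barrier. The forecaster judged that an acetoxy group would be a weaker donor than an alkoxy group, and it expected the polarisation to be moderate. The forecaster reasoned that this moderate polarisation would set the size of the gap between the two barriers.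

Unless something else is named, an energy here is an electronic energy at ωB97M-V/def2-TZVP on geometries from B3LYP-D3(BJ)/def2-SVP in the gas phase, and a barrier is counted from the separated molecules. On the order of the two paths: the blind forecast that the acetoxy-bearing carbon at oxygen path would have the lower barrier holds: the barrier in electronic energy above the separated molecules at ωB97M-V/def2-TZVP//B3LYP-D3(BJ)/def2-SVP in the gas phase on the acetoxy-bearing carbon at carbon path, 14.5 kcal/mol, is higher than that on the acetoxy-bearing carbon at oxygen path, 12.5 kcal/mol. The blind forecast of 2.5 kcal/mol for the gap by which the acetoxy-bearing carbon at oxygen path would lie below the other, both barriers taken in electronic energy above the separated molecules at ωB97M-V/def2-TZVP//B3LYP-D3(BJ)/def2-SVP in the gas phase, came out 0.5 kcal/mol too large, which counts as a hit.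

Now let us walk along each path to its saddle point. Bond orders are Wiberg bond orders in the IAO basis, at B3LYP-D3(BJ)/def2-SVP. We begin with the two new bonds of the acetoxy-bearing carbon at oxygen path. C6-C5 has covered 30% of the way to its product bond order at the transition state of the acetoxy-bearing carbon at oxygen path, and O7-C9 has covered 17% of the way to its product bond order. We turn to the two new bonds of the partner path. C6-C9 has covered 31% of the way to its product bond order at the transition state of the acetoxy-bearing carbon at carbon path, and O7-C5 has covered 24% of the way to its product bond order. Where do these saddle points stand on the way from the separated molecules to the products? The transition state is early in both paths.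

Setting the two paths side by side, the acetoxy-bearing carbon at oxygen path is favoured over the acetoxy-bearing carbon at carbon path, of the paths computed, and the barrier in electronic energy above the separated molecules at ωB97M-V/def2-TZVP//B3LYP-D3(BJ)/def2-SVP in the gas phase of the acetoxy-bearing carbon at oxygen path lies 2.0 kcal/mol below that of the acetoxy-bearing carbon at carbon path.

Where do the two transition states differ? We ask about the forming bonds as a pair. The mean share of their change in bond order that the two forming bonds have made at the transition state of the acetoxy-bearing carbon at carbon path, 27%, and that at the transition state of the acetoxy-bearing carbon at oxygen path, 23%, are about the same. Next comes the synchronicity. The synchronicity at the transition state of the acetoxy-bearing carbon at carbon path, 0.88, is larger than that at the transition state of the acetoxy-bearing carbon at oxygen path, 0.73.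

Now the products. Each has a five-membered ring holding oxygen and nitrogen, fused to the carbon ring. For their reaction energies, the reaction energy in electronic energy between the separate, relaxed molecules of the two sides at ωB97M-V/def2-TZVP//B3LYP-D3(BJ)/def2-SVP in the gas phase on the acetoxy-bearing carbon at carbon path, -53.0 kcal/mol, is higher than that on the acetoxy-bearing carbon at oxygen path, -57.6 kcal/mol. As a final comparison, the barrier in electronic energy above the separated molecules at B3LYP-D3(BJ)/def2-SVP in the gas phase on the acetoxy-bearing carbon at oxygen path, 7.8 kcal/mol, is lower than that on the acetoxy-bearing carbon at carbon path, 10.3 kcal/mol.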